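On one set of geometries, how high is the barrier of the step `C=C/C=C/[c:4]1o[cH:5][cH:3][cH:1]1.c1coc(C[CH:9]=[O:2])n1>>C=C/C=C/[C@@:4]12O[C@@H:5]([CH:3]=[CH:1]1)[C@@H:9](Cc1ncco1)[O:2]2`, and how far does that barrier differ from level to level?

Two bonds have to be made, C5-C9 and C4-O2, and both join the aldehyde to the furan ring. C4 and C5 are the two ring carbons attached to the ring oxygen: C4 carries the butadienyl chain, and C5 carries a hydrogen. C9 is the aldehyde carbon and O2 is its oxygen, while a methylene group links C9 to the oxazole ring. In the drawn structures, C9-O2 drops to a single bond. C5-C3 and C1-C4 each drop to a single bond as well, and C3-C1 rises to a double bond. As drawn, from left to right, this step is a hetero-Diels-Alder reaction of a diene with a heterodienophile.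

The saddle point and the minima on both sides were optimised at B3LYP-D3(BJ)/def2-SVP. Every other level in this answer is a single point on those geometries. At the saddle point, the reacting atoms form a ring of six atoms, and the transition state is endo. Two questions are open. How high does the saddle point lie above the separated molecules? Where does the product lie relative to them?

What follows is electronic energy at B3LYP-D3(BJ)/def2-SVP in the gas phase, with each barrier counted from the separated molecules, wherever nothing else is named. The level of the optimisation itself gives a barrier that comes to 20.8 kcal/mol in electronic energy above the separated molecules at B3LYP-D3(BJ)/def2-SVP in the gas phase. For the two sides of the step, it gives a reaction energy of 9.6 kcal/mol in electronic energy between the separate, relaxed molecules of the two sides at B3LYP-D3(BJ)/def2-SVP in the gas phase.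

Four further levels remain, taken by name. Two of them share one functional and differ in basis set, and these come next. What does the first of this pair give for the saddle point? On those geometries, the saddle point stands at a barrier that comes to 19.6 kcal/mol in electronic energy above the separated molecules at M06-2X/6-31G(d)//B3LYP-D3(BJ)/def2-SVP in the gas phase. The two sides of the step stand at a reaction energy of 0.5 kcal/mol in electronic energy between the separate, relaxed molecules of the two sides at M06-2X/6-31G(d)//B3LYP-D3(BJ)/def2-SVP in the gas phase. In electronic energy in the gas phase, the change from B3LYP-D3(BJ)/def2-SVP to M06-2X/6-31G(d)//B3LYP-D3(BJ)/def2-SVP lowers the barrier, counted from the separated molecules, by 1.2 kcal/mol.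

And with the second basis set? Here, on the same geometries, the saddle point comes out at a barrier that comes to 23.4 kcal/mol in electronic energy above the separated molecules at M06-2X/def2-TZVP//B3LYP-D3(BJ)/def2-SVP in the gas phase. For the two sides, the entry is a reaction energy of 5.4 kcal/mol in electronic energy between the separate, relaxed molecules of the two sides at M06-2X/def2-TZVP//B3LYP-D3(BJ)/def2-SVP in the gas phase. In electronic energy in the gas phase, the change from B3LYP-D3(BJ)/def2-SVP to M06-2X/def2-TZVP//B3LYP-D3(BJ)/def2-SVP raises the barrier, counted from the separated molecules, by 2.6 kcal/mol.

The last two levels each use a functional of their own. What does the first of them give? The saddle point stands at a barrier that comes to 21.0 kcal/mol in electronic energy above the separated molecules at ωB97X-D/def2-SVP//B3LYP-D3(BJ)/def2-SVP in the gas phase, and the two sides of the step stand at a reaction energy of 3.7 kcal/mol in electronic energy between the separate, relaxed molecules of the two sides at ωB97X-D/def2-SVP//B3LYP-D3(BJ)/def2-SVP in the gas phase. In electronic energy in the gas phase, the change from B3LYP-D3(BJ)/def2-SVP to ωB97X-D/def2-SVP//B3LYP-D3(BJ)/def2-SVP moves the barrier, counted from the separated molecules, by 0.2 kcal/mol: the two values count as about the same.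

What remains is the final level. On those geometries, it returns a barrier that comes to 20.8 kcal/mol in electronic energy above the separated molecules at ωB97M-V/def2-TZVP//B3LYP-D3(BJ)/def2-SVP in the gas phase, and the two sides of the step stand at a reaction energy of 2.4 kcal/mol in electronic energy between the separate, relaxed molecules of the two sides at ωB97M-V/def2-TZVP//B3LYP-D3(BJ)/def2-SVP in the gas phase. In electronic energy in the gas phase, the change from B3LYP-D3(BJ)/def2-SVP to ωB97M-V/def2-TZVP//B3LYP-D3(BJ)/def2-SVP moves the barrier, counted from the separated molecules, by 0.0 kcal/mol: the two values count as about the same.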